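In `O=[N+]([O-])c1cccc(/[C:5]([CH:1]=[CH2:8])=[CH:2]/[CH:9]=[C:7]=O)c1>>O=[N+]([O-])c1cccc([C:5]2=[CH:1][CH2:8][C:7](=O)[CH:9]=[CH:2]2)c1` no bond breaks outright and one has to be made: C7-C8 forms. As drawn, from left to right, this step is a six-electron ring closure of a dienylketene to a cyclohexa-2,4-dienone. The reactant is an open chain of six carbons, read in the order C8, C1, C5, C2, C9, C7. C8 is a methylene end, doubly bonded to C1, which carries one hydrogen. C5 is the branch point: it is singly bonded to C1, doubly bonded to C2, and it carries the aryl ring, a benzene ring with a nitro group meta to the point of attachment. C2 and C9 each carry one hydrogen and are singly bonded to each other. Across the double bond from C5 to C2, as drawn, C1 and C9 stand on the same side, and the aryl ring stands opposite C9. C9 is doubly bonded to C7, and C7 is doubly bonded to oxygen: this is the ketene. The two ends of the chain, C8 and C7, are the atoms that have to meet. Along the chain the double bonds shift. C1-C8 drops to a single bond. C5-C1 rises to a double bond. C2-C5 drops to a single bond. C9-C2 rises to a double bond. C7-C9 drops to a single bond. The aryl ring and its nitro group are the same on both sides, and no hydrogen moves. The product has a new six-membered ring of C5, C1, C8, C7, C9 and C2. In it C8 is a methylene between C1 and C7, C7 is a ketone carbon bearing the oxygen, and C5 bears the aryl ring. Counted from the minimum at the reactant end of the path: electronic energies, gas phase, geometries from B3LYP-D3(BJ)/def2-SVP throughout. At B3LYP-D3(BJ)/def2-SVP this step's barrier is 7.0 kcal/mol, at ωB97M-V/def2-TZVP 10.9 kcal/mol: a move by +3.9 kcal/mol. The class's own record, 44 steps computed alike: a median move of +3.8 kcal/mol, eight of ten from +3.3 kcal/mol to +3.9 kcal/mol: this step lies at the upper edge of that span. Add the class's median to a barrier at B3LYP-D3(BJ)/def2-SVP: in eight of ten or more of these steps the sum lay within 0.5 kcal/mol of the barrier at ωB97M-V/def2-TZVP; on a next step of the class allow for as much. Held against this step: the sum, 10.8 kcal/mol, lies 0.1 kcal/mol from the barrier at ωB97M-V/def2-TZVP, 10.9 kcal/mol: inside the allowance.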